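In the reaction `C[C:9](=[O:8])[SiH2:7]c1ccc(Br)cc1>>C[C:9][O:8][SiH2:7]c1ccc(Br)cc1`, the carbonyl carbon C9 bears a methyl group, the oxygen O8 and the silicon atom Si7, and Si7 in turn bears two hydrogens and a benzene ring. The step drawn here, read from left to right, is a 1,2-shift of silicon from carbon to oxygen in an acylsilane. In the reactant, `C[C:9](=[O:8])[SiH2:7]c1ccc(Br)cc1`, C9 with its methyl group and O8 makes up an acetyl group, and this group is attached to silicon through C9. Si7 and O8 are both bonded to C9 and not to each other, and O8 has no other neighbour. Silicon has four neighbours as drawn: C9, the two hydrogens and one ring carbon. The ring carries a bromine atom para to silicon, and its four remaining carbons each hold a hydrogen. No atom in the drawing has a formal charge. Three bonds change between the reacting atoms Si7, O8 and C9. Si7-O8 forms, Si7-C9 breaks, and C9-O8 drops to a single bond. The methyl group, the two hydrogens on silicon, the ring and the bromine atom keep the bonds they have. No atom enters or leaves, and no hydrogen changes its place, so the two sides of the reaction are isomers. In the product, `C[C:9][O:8][SiH2:7]c1ccc(Br)cc1`, O8 bridges Si7 and C9. Si7 now bears O8 in place of C9, while C9 is a divalent carbon that bears the methyl group and O8 and nothing else.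

Gas phase, electronic energies, barriers from the reactant at its lowest located minimum; the geometries come from B3LYP-D3(BJ)/def2-SVP. 34.2 kcal/mol at B3LYP/def2-SVP, 34.8 kcal/mol at B3LYP-D3(BJ)/def2-SVP: this step's barrier moves by +0.6 kcal/mol between the two. The class's own record, 43 steps computed alike: a median move of +1.4 kcal/mol, eight of ten from +0.5 kcal/mol to +2.1 kcal/mol: this step lies inside that span. For a next step of this class computed alike: add the class's median to the barrier at B3LYP/def2-SVP and allow for 0.9 kcal/mol: in eight of ten or more of these steps the sum lay that near the barrier at B3LYP-D3(BJ)/def2-SVP. This step's own sum, 35.6 kcal/mol, misses its barrier at B3LYP-D3(BJ)/def2-SVP by 0.8 kcal/mol: within the allowance; taken as it is, the barrier at B3LYP/def2-SVP misses that at B3LYP-D3(BJ)/def2-SVP by 0.6 kcal/mol; this step is itself among the 43 steps counted. B3LYP-D3(BJ)/def2-SVP puts this step's barrier too high: on the same geometries ωB97M-V/def2-TZVP gives 27.1 kcal/mol.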